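A: Take the step as drawn: `FC(F)(c1c(N(C(=O)CN2CCCCC2)C[CH:8]=[CH2:7])[c:5]cc(c1)OC1CCN(CC1)C1CCC1)F>>[c:5]12cc(OC3CCN(C4CCC4)CC3)cc(c2N(C(=O)CN2CCCCC2)C[C@H:8]1[CH2:7])C(F)(F)F`. C5 is an aryl carbon with an unpaired electron, and its ring neighbour bears the amide nitrogen. That nitrogen carries the allyl group, with C8 as the internal alkene carbon and C7 as the terminal one.

B: What has to change?

A: C8-C5 forms and C7-C8 falls to a single bond. In the product, the unpaired electron sits on C7. The step is a closure of a five-membered ring by an aryl radical at an allyl group.

B: What would one expect from the structures alone?

A: The forecaster reasoned that an aryl radical would be very reactive and localized. It reasoned that trading a weak alkene pi bond for a strong bond to an aryl carbon would be strongly exothermic, so the transition state should be early. That picture would give a long forming bond with little change in the alkene. The forecaster thought the short tether would freeze only a few rotations. It expected some extra cost from turning the allyl chain to bring C8 into the plane of the radical orbital. The forecaster judged the addition easy. It expected the ring constraint to shorten the forming bond slightly.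

B: Now the transition state. How long are the two bonds?

A: The calculation returns C8-C5 of length 2.31 Å at the transition state and C7-C8 measuring 1.34 Å in the transition state. The forecast of 2.28 Å for C8-C5 lay 0.03 Å too short.

B: And on either side of it?

A: The optimised structures have a C7-C8 length of 1.32 Å at the start of the path, then C7-C8 measuring 1.48 Å at the path's end and C8-C5 measuring 1.52 Å at the product end of the path.

B: How high is the climb?

A: Gas-phase electronic energy is meant, measured from the minimum at the start of the path. OrbMol v2 (a neural network potential) provided both energies and geometries. For the attack of C5 on C8, the calculation returns a 4.8 kcal/mol barrier. The blind guess of 6.0 kcal/mol for the barrier turned out 1.2 kcal/mol too high. A single initial conformer stands behind the barrier.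

B: Where does the step finish?

A: The ring closure comes with a -33.2 kcal/mol reaction energy, from start to end of the path. The potential imitates ωB97M-V/def2-TZVPD.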